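`C[Se@@:5](=[O:4])[CH2:8][CH2:3]c1cccc(Cl)c1>>C[Se:5][OH:4].Clc1cccc([CH:3]=[CH2:8])c1`

`CC(=O)N[CH2:3][CH2:8][Se@@:5](C)=[O:4]>>CC(=O)N[CH:3]=[CH2:8].C[Se:5][OH:4]`

The pair shown is made of two reactions of a single class: each time, from left to right as drawn, a selenoxide syn elimination.

One group is swapped between the two: C3 carries a 3-chlorophenyl ring in the 3-chlorophenyl member and an acetamido group, bound through its nitrogen, in the acetamido member. The left-hand side of each reaction is a single molecule, a selenoxide: Se5 carries a methyl group, O4 and C8, and C8 is joined to C3, which holds H3 and the swapped group. The right-hand side is two molecules. One has Se5 with its methyl group, bonded to O4, and O4 bonded to the former H3. The other is an alkene with a double bond between C3 and C8. On the right-hand side H3-O4 forms, and C3-C8 rises to a double bond. Gone are H3-C3 and C8-Se5. The selenium-oxygen bond is drawn double on the left and single on the right. On the left, the swapped group sits on C3, an atom whose bond to H3 is gone on the right, and next to C8, an atom whose bond to Se5 is gone on the right. On the right, it sits on one end of the double bond.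

Either member's reaction energy is a difference between the separate, relaxed molecules of the two sides: right-hand side less left-hand side; the level B3LYP-D3(BJ)/def2-SVP and the gas phase are common to the four reaction energies; reaction energies are ranked with their signs, the more negative being the lower, and not ranked at 1.0 kcal/mol or less apart; structures are not part of the comparison: reactants and products are those of B3LYP-D3(BJ)/def2-SVP, and so are the harmonic frequencies; in the free energies the temperature is 298.15 K and each molecule is an ideal gas at 1 atm; where one molecule becomes two, vibration is traded for the free motion of a further molecule, and the entropy so gained puts the reaction energy in free energy below the electronic one.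

In electronic energy the reaction energy of the 3-chlorophenyl member is 1.8 kcal/mol and that of the acetamido member 0.1 kcal/mol, so that the acetamido member lies 1.7 kcal/mol lower.

The 3-chlorophenyl member has a reaction energy of -13.2 kcal/mol in free energy, the acetamido member one of -15.9 kcal/mol; the two differ by 2.7 kcal/mol, with the acetamido member the lower.

Subtracting the 3-chlorophenyl member's reaction energy from the acetamido member's gives the energy of a formal exchange: the acetamido member's reaction forwards, the 3-chlorophenyl member's backwards.

The step from electronic energy to free energy changes the reaction energy of the 3-chlorophenyl member by -15.0 kcal/mol and that of the acetamido member by -16.0 kcal/mol; that takes the difference from -1.7 kcal/mol to -2.7 kcal/mol: a change of 1.0 kcal/mol.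

For this class the count runs over 67 pairs, which draw on 71 reactions: 0.7 kcal/mol is the median size of a difference's change, 15.4 kcal/mol that of a reaction energy's shift; in eight pairs out of ten the change is 1.5 kcal/mol or less; a lower member can be named in electronic energy in 49 pairs: in free energy the same member is lower in 42, the other in 1, and the call is too close in 6; this pair is one of the pairs counted for the class.

For one more pair from the class, the difference in electronic energy is kept as the estimate in free energy, with 1.5 kcal/mol either way covering eight cases out of ten; the lower member stays the lower in 42 of 49 pairs that can be ranked; one reaction energy alone shifts by 15.4 kcal/mol in the median, at least double the 0.7 kcal/mol of a difference; the accuracy of the harmonic treatment is not what these counts test.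

Held against that rule, this pair's difference changes by 1.0 kcal/mol, within the rule's 1.5 kcal/mol; the ranking is the same both times: the acetamido member lies lower in electronic energy and in free energy.

How often such an estimate holds was counted on some computed cases of the class; for further cases it may hold less often.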